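What sits on the reacting atoms, as drawn? The ethoxy member is `COC(=O)C[N+:8](=[CH2:5])[O-:6].CCOC[C:4]#[CH:9]>>CCOC[C:4]1=[CH:9][O:6][N:8](CC(=O)OC)[CH2:5]1`, and the methoxymethyl member is `COC(=O)C[N+:8](=[CH2:5])[O-:6].COCC[C:4]#[CH:9]>>COCC[C:4]1=[CH:9][O:6][N:8](CC(=O)OC)[CH2:5]1`. Both start from the same nitrone, `[CH2:5]=[N+:8]([O-:6])CC(=O)OC`, whose C5 carries two hydrogens and whose N8 carries a methylene with the ester group on it. On the alkyne, C9 carries one hydrogen and C4 carries the chain. What must change can be read from the drawing: C5-C4 forms and O6-C9 forms. The product of the ethoxy member, `CCOCC1=CON(CC(=O)OC)C1`, has a five-membered ring.

Where exactly is the one change? In the ethoxy member a single methylene separates C4 from the ether oxygen, and an ethyl group stands beyond that oxygen. In the methoxymethyl member two methylenes separate them, and a methyl group stands beyond the oxygen. The atom bound to C4 is a methylene carbon in both, so the change begins at the next atom along the chain.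

What would so remote a change do to the barrier? The forecaster reasoned that an oxygen one methylene from the triple bond would pull mildly on it. It reasoned that this pull should lower the frontier orbitals of the alkyne and marginally ease the attack of the nitrone. The forecaster argued that moving the oxygen one bond away should weaken the effect. The forecaster judged these flexible ether chains too remote for a distinct effect. The forecaster expected the two barriers to come out about the same, with the ethoxy member marginally lower.

Here the level is ωB97M-V/def2-TZVP//B3LYP-D3(BJ)/def2-SVP in the gas phase, energies are told in electronic energy and a barrier is measured from the separated molecules, save where something else is named. The blind forecast that the two barriers would come out about the same does not hold: the barrier in electronic energy above the separated molecules at ωB97M-V/def2-TZVP//B3LYP-D3(BJ)/def2-SVP in the gas phase for the ethoxy member, 10.0 kcal/mol, is lower than that for the methoxymethyl member, 12.7 kcal/mol. As for the gap, the blind forecast of 0.4 kcal/mol for the gap between the two barriers in electronic energy above the separated molecules at ωB97M-V/def2-TZVP//B3LYP-D3(BJ)/def2-SVP in the gas phase came out 2.3 kcal/mol too small. What, then, separates the two members in barrier? The barrier in electronic energy above the separated molecules at ωB97M-V/def2-TZVP//B3LYP-D3(BJ)/def2-SVP in the gas phase of the ethoxy member lies 2.7 kcal/mol below that of the methoxymethyl member.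

That energy alone says nothing about the structures, and those have to be inspected too. Charges are IAO charges and bond orders are Wiberg bond orders in the IAO basis, at B3LYP-D3(BJ)/def2-SVP. The chain stands on C4. The bonds to ask about next are C5-C4, then O6-C9, with the charges on the four atoms that carry them. The two members are about the same in the C5-C4 distance, the O6-C9 distance, the charge on C5, the charge on O6, the charge on C4 and the charge on C9, all at the transition state.

How is the work shared between the two new bonds inside each member? C5-C4 and O6-C9 are about equally far along at the transition state of the ethoxy member, and at the transition state of the methoxymethyl member, C5-C4 and O6-C9 are about equally far along. Where on the path does the saddle point stand? The transition state is early in both members.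

Where does the step end? The reaction energy in electronic energy between the separate, relaxed molecules of the two sides at ωB97M-V/def2-TZVP//B3LYP-D3(BJ)/def2-SVP in the gas phase for the ethoxy member, -53.1 kcal/mol, is higher than that for the methoxymethyl member, -54.3 kcal/mol.

One check remains, since a single method proves little to a sceptic: what does the method behind the geometries say on its own? The barrier in electronic energy above the separated molecules at B3LYP-D3(BJ)/def2-SVP in the gas phase for the methoxymethyl member, 6.8 kcal/mol, is higher than that for the ethoxy member, 3.5 kcal/mol.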